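Look at what sits on the reacting atoms in `CC[N-:8]/[N+:5](C)=[N:9]/C.C[C:1]#[C:3]Br>>CC[N:8]1[N:5](C)[N:9](C)[C:1](C)=[C:3]1Br`. The step drawn here, read from left to right, is a 1,3-dipolar cycloaddition of an azimine to an alkyne. In the azimine, a chain of three nitrogens, N8 carries an ethyl group and the formal negative charge. The middle nitrogen, N5, carries a methyl group and the formal positive charge. N9, at the other end of the chain, carries a methyl group as well and is drawn with a double bond to N5. The alkyne is unsymmetrical: C1 carries a methyl group, C3 carries a bromine atom, and a triple bond joins them. Neither alkyne carbon has a hydrogen on it. Two bonds form: N9-C1 forms at the methyl-bearing carbon, and N8-C3 forms at the bromine-bearing carbon. N9-N5 drops to a single bond, and C1-C3 drops to a double bond. The product is a neutral five-membered ring of three nitrogens and two carbons, with no formal charge left on N8 or N5. Each of its three nitrogens is drawn with three single bonds. Barriers are told in electronic energy, at B3LYP-D3(BJ)/def2-SVP; each barrier stands above the separated molecules; nothing was optimised in a solvent model: the gas-phase geometries are kept, and the energy in such a model is computed on them as they are. This step's barrier stands at 13.6 kcal/mol in the gas phase and at 15.0 kcal/mol in a conductor-like polarizable continuum model of toluene: the change of medium shifts the barrier by +1.4 kcal/mol. Taking the 406 counted steps of the class together, the shifts centre on a median of +2.0 kcal/mol, with eight of ten inside +0.8 kcal/mol to +3.3 kcal/mol; this step is one of the counted; it lies within that span. As for a further step of this class, the estimate of the barrier in the conductor-like model of toluene is the value in the gas phase plus 2.0 kcal/mol, in most cases within 1.3 kcal/mol, the farthest that the span runs from its median; such a margin leaves the continuum model's own error aside; at 1.3 kcal/mol the margin is over half of the median's 2.0 kcal/mol: the rule says which way the barrier shifts rather than how far. With this step's own numbers the rule reads 13.6 kcal/mol plus 2.0 kcal/mol, or 15.6 kcal/mol; computed in the conductor-like model of toluene, the barrier is 15.0 kcal/mol, and that leaves 0.6 kcal/mol, inside the margin; with nothing added the gap would be 1.4 kcal/mol.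

How often such an estimate holds was counted on some computed cases of the class; for further cases it may hold less often.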